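`Cl/[CH:5]=[CH:9]/[CH:3]=[CH2:2].C1CC1[CH:6]=[O:8]>>Cl[C@H:5]1[CH:9]=[CH:3][CH2:2][C@@H:6](C2CC2)[O:8]1`

`[CH2:2]=[CH:3][CH:9]=[CH2:5].C1CC1[CH:6]=[O:8]>>C1CC1[C@@H:6]1[CH2:2][CH:3]=[CH:9][CH2:5][O:8]1`

As drawn, from left to right, either reaction is a hetero-Diels-Alder reaction of a diene with a heterodienophile.

Same in both: the heterodienophile is cyclopropanecarbaldehyde, an aldehyde whose carbonyl carbon C6 carries a cyclopropyl ring and whose oxygen is O8. Same too: the diene's carbon chain runs C2, C3, C9, C5, with double bonds between C2 and C3 and between C9 and C5. In both reactions two bonds form, C2-C6 and C5-O8, and no bond breaks outright. C6-O8 drops to a single bond. C2-C3 drops to a single bond, C9-C5 drops to a single bond, and C3-C9 rises to a double bond.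

The one change sits on C5, an end of the diene. In the chloro member C5 carries a chlorine atom, on a chlorobutadiene. In the hydrogen member C5 is a plain methylene end, on butadiene. The varied group therefore stands directly on an atom that gains a bond. Each product is a six-membered ring made of O8, C5, C9, C3, C2 and C6, with the cyclopropyl ring on C6. In the chloro member's product, the chlorine stays on C5, between O8 and C9, and both C5 and C6 are stereocentres. In the hydrogen member's product, C5 is a methylene and C6 is the one stereocentre.

Gaps of 1.0 kcal/mol or less are left uncalled; the numbers compared are electronic energies in the gas phase; both levels are asked on one set of geometries, optimised at B3LYP-D3(BJ)/def2-SVP; a barrier means, for both members, the height above the separated molecules. At M06-2X/def2-TZVP the calculation gives 28.2 kcal/mol for the chloro member and 28.9 kcal/mol for the hydrogen member; with 0.7 kcal/mol between the two, the barriers are too close to call. At ωB97M-V/def2-TZVP the barrier is 27.7 kcal/mol for the chloro member and 29.0 kcal/mol for the hydrogen member; between the two lies a gap of 1.3 kcal/mol, the chloro member being the lower. With the change of level the chloro member's barrier moves by -0.5 kcal/mol and the hydrogen member's by +0.1 kcal/mol: the gap (the hydrogen member's barrier less the chloro member's) goes from +0.7 kcal/mol to +1.3 kcal/mol and so moves by 0.6 kcal/mol. For the 527 pairs counted in this class, which 530 reactions make up, barriers move by 0.5 kcal/mol in the median, gaps by 0.2 kcal/mol, each taken without its sign; in eight of ten pairs the gap moves by 0.4 kcal/mol at most; the order that is called at M06-2X/def2-TZVP, in 379 pairs, stands at ωB97M-V/def2-TZVP in 361, is turned round in none and is too close to call in 18; this pair is among those counted. Should a further pair of this class come up, the gap at M06-2X/def2-TZVP stands for the gap at ωB97M-V/def2-TZVP, give or take 0.4 kcal/mol in eight cases of ten; a barrier by itself moves by 0.5 kcal/mol in the median, at least twice as far as a gap (0.2 kcal/mol); how true either level is lies outside these numbers. This pair's own move of the gap, 0.6 kcal/mol, lies beyond the 0.4 kcal/mol of eight in ten; the order of the two is too close to call at M06-2X/def2-TZVP and called at ωB97M-V/def2-TZVP, with the chloro member the lower.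

How often such an estimate holds was counted on some computed cases of the class; for further cases it may hold less often.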